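Which bonds have to be made and broken in `Cl/[CH:4]=[CH:5]\[CH:8]=[CH2:6].N#C[C:2]#[CH:3]>>N#C[C:2]1=[CH:3][CH2:6][CH:8]=[CH:5][C@@H:4]1Cl`, and what does the calculation say of its two sides?

Two bonds have to be made, C6-C3 and C4-C2, and the atoms they join start on separate molecules. The step drawn here, read from left to right, is a Diels-Alder reaction with an alkyne as the dienophile. The diene `[CH2:6]=[CH:8]/[CH:5]=[CH:4]\Cl` is an open chain whose double bonds are C6-C8 and C5-C4, with the single bond C8-C5 between them. Its end carbon C6 is a methylene end, and its other end, C4, carries the chlorine, drawn cis to C8 across C5-C4. The alkyne `[CH:3]#[C:2]C#N` has its triple bond at C3-C2, with a hydrogen on C3 and the cyano group on C2. In the product `N#C[C:2]1=[CH:3][CH2:6][CH:8]=[CH:5][C@@H:4]1Cl`, the two new bonds close a ring of six carbon atoms. C6-C8 drops to a single bond, C5-C4 drops to a single bond, and C8-C5 rises to a double bond. C3-C2 goes from a triple bond to a double bond. C4 is now a stereocentre, drawn with one configuration.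

The class is one in which two molecules become one; a reaction energy here is the product side's energy less the reactant side's, taken between the separate, relaxed molecules of the two sides; everything here is at B3LYP-D3(BJ)/def2-SVP in the gas phase, the geometries and harmonic frequencies too; free energies are for ideal gases at 298.15 K, each species at 1 atm. This step has an electronic reaction energy of -66.3 kcal/mol; in free energy it stands at -49.4 kcal/mol: a correction of +16.9 kcal/mol. +13.4 kcal/mol is the entropy term by itself: two freely moving molecules have become one, which trades translation and rotation for vibration; zero-point energy and thermal enthalpy make up the other +3.5 kcal/mol of the correction. Taking every class together, over 22,021 computed steps in which two molecules become one, none larger than 28 non-hydrogen atoms, the median of the corrections is +18.1 kcal/mol and four in five fall between +16.1 kcal/mol and +19.7 kcal/mol; so a step of no known class is estimated by its electronic reaction energy plus 18.1 kcal/mol, with 2.0 kcal/mol as the margin. The margin is too narrow for some kinds of joining, though, whose correction is only about 15 kcal/mol. Set apart as this class, 121 counted steps show a median correction of +16.6 kcal/mol, with +15.6 kcal/mol to +19.0 kcal/mol for four in five; this step lies inside that range. On a further step of the class the estimate of the reaction energy in free energy is its electronic reaction energy plus 16.6 kcal/mol, give or take 2.4 kcal/mol (how far that range reaches from its median); it is the correction's spread that the margin measures: how accurate the reaction energy is at this level is another matter. Worked on this step, the rule by the count of molecules gives -48.2 kcal/mol; computed: -49.4 kcal/mol; 1.2 kcal/mol apart, inside the count's margin of 2.0 kcal/mol. Worked with the class's median, -66.3 kcal/mol plus 16.6 kcal/mol comes to -49.7 kcal/mol, 0.3 kcal/mol from the computed -49.4 kcal/mol, inside the class's margin of 2.4 kcal/mol; of the two the class's rule lands nearer.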